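The forecaster saw the drawn structure of `O=[N+]([O-])c1cccc([C@H:5]2[CH:4]=[CH:6][CH2:7][N:8]=[N:9]2)c1`, the products and the list of bonds that change; it saw no energy, no length and no bond order from the calculation. The reactant holds a ring of six atoms: C5, C4, C6, C7, N8 and N9. C4 and C6 share a carbon-carbon double bond, and N8 and N9 share a nitrogen-nitrogen double bond. N9 is bonded to C5, and N8 is bonded to C7. C5 carries the nitrophenyl group and one hydrogen, while C7 is a methylene end. The whole change is `O=[N+]([O-])c1cccc([C@H:5]2[CH:4]=[CH:6][CH2:7][N:8]=[N:9]2)c1>>O=[N+]([O-])c1cccc(/[CH:5]=[CH:4]\[CH:6]=[CH2:7])c1.[N:8]#[N:9]`. C5-N9 and C7-N8 break, so the ring comes apart into an open-chain diene and dinitrogen. C5-C4 and C6-C7 gain double-bond character, C4-C6 drops to a single bond, and N8-N9 becomes the triple bond of dinitrogen. No bond to the aryl ring changes, and no hydrogen moves. Three questions stand open from the drawing alone: the height of the barrier, the lengths of the two breaking bonds at the transition state, and the position of that transition state along the path.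

The forecaster reasoned that forming dinitrogen would give the step an enormous driving force. It reasoned that conjugation of the diene with the aryl ring would add to that force. A step with such a driving force should have an early transition state. At that point the ring should still look like a ring, with the two breaking bonds stretched only a short way. The two bonds were not expected to break to the same extent. The forecaster argued that radical or cationic character developing at C5 would spread into the aryl ring. It reasoned that the nitro group would lessen this benzylic help without removing it. C7 as a plain methylene would have no such help, so C5-N9 should be the longer bond at the transition state and C7-N8 the shorter one. The forecaster assumed that dinitrogen loss from such a ring would need only mild heating. It also assumed that the aryl group on C5 would lower the cost further.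

Numbers now enter, and what follows is electronic energy at ωB97M-V/def2-TZVP on geometries from B3LYP-D3(BJ)/def2-SVP in the gas phase wherever nothing else is named, with each barrier counted from the minimum at the reactant end of the path. Over the whole step the calculation gives a reaction energy in electronic energy between the minima at the two ends of the path at ωB97M-V/def2-TZVP//B3LYP-D3(BJ)/def2-SVP in the gas phase that comes to -36.6 kcal/mol. The climb to the transition state is a barrier in electronic energy above the minimum at the reactant end of the path at ωB97M-V/def2-TZVP//B3LYP-D3(BJ)/def2-SVP in the gas phase that comes to 13.4 kcal/mol. The blind forecast of 26.0 kcal/mol for the barrier in electronic energy above the minimum at the reactant end of the path at ωB97M-V/def2-TZVP//B3LYP-D3(BJ)/def2-SVP in the gas phase came out 12.6 kcal/mol too high.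

Geometry is the next question. On the side of the aryl ring, the ring starts out with C5-N9 measuring 1.53 Å at the reactant end of the path and reaches C5-N9 measuring 1.98 Å at the transition state. The forecast of 2.15 Å for C5-N9 came out 0.17 Å too long. On the methylene side, the optimised reactant has C7-N8 measuring 1.50 Å at the reactant end of the path, and the path reaches C7-N8 measuring 1.70 Å at the transition state. The forecast of 1.95 Å for C7-N8 came out 0.25 Å too long.

What remains is the position of the transition state, and bond orders speak to that. Charges are IAO charges and bond orders are Wiberg bond orders in the IAO basis, at B3LYP-D3(BJ)/def2-SVP. The two breaking bonds stand with C5-N9 with a bond order of 0.49 at the transition state and C7-N8 with a bond order of 0.68. The carbon chain has C5-C4 with a bond order of 1.26, C6-C7 with a bond order of 1.21 and C4-C6 with a bond order of 1.62. The nitrogen pair carries N8-N9 with a bond order of 2.35. In terms of bond order, C5-N9 has covered 46% of the way to its product bond order, and C7-N8 has covered 29% of the way to its product bond order. On average the two breaking bonds stand at 38% of their change in bond order. In the calculation, along the path the bonds change in one stage. The blind forecast that the transition state would be early holds: the transition state is early.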